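The trimethylsilyl member: `C[C:1](C)=[C:6]=O.C[Si](C)(C)[C:9]#[CH:4]>>C[Si](C)(C)[C:9]1=[CH:4][C:1](C)(C)[C:6]1=O`

The 2-thienyl member: `C[C:1](C)=[C:6]=O.c1csc([C:9]#[CH:4])c1>>C[C:1]1(C)[C:6](=O)[C:9](c2cccs2)=[CH:4]1`

Read from left to right, both reactions drawn here are of one class: each is a [2+2] cycloaddition of a ketene with an alkyne to a cyclobutenone.

The ketene and the ring-forming atoms are the same in both members. The ketene carries two methyl groups on C1, which is double-bonded to C6, and C6 is in turn double-bonded to the oxygen atom. The alkyne is terminal: C4 bears a hydrogen atom, C9 bears the varied group, and a triple bond joins the two. Two bonds form, C1-C4 and C6-C9. No bond breaks. C1-C6 drops to a single bond, and the triple bond C9-C4 drops to a double bond. The one group that is changed stands on C9, an atom that gains a bond to C6. In the trimethylsilyl member, that group is a silicon atom with three methyl groups, bonded to C9 through silicon. In the 2-thienyl member, it is a five-membered thiophene ring, bonded to C9 through the ring carbon next to sulfur. Each product is a four-membered ring of C1, C4, C9 and C6: C6 is a ketone carbon, C1 holds the two methyl groups, C4 keeps its hydrogen atom, and C9 holds the varied group next to the ketone carbon.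

A gap is called only where it is larger than 1.0 kcal/mol; electronic energy and the gas phase hold for every barrier here; one set of geometries, from B3LYP-D3(BJ)/def2-SVP, serves both levels; both members' barriers are counted from the separated molecules.

At B3LYP/def2-SVP, the trimethylsilyl member has a barrier of 28.7 kcal/mol and the 2-thienyl member one of 30.0 kcal/mol: the two lie 1.3 kcal/mol apart, and the trimethylsilyl member has the lower barrier.

The trimethylsilyl member comes to a barrier of 20.8 kcal/mol at B3LYP-D3(BJ)/def2-SVP, the 2-thienyl member to one of 22.9 kcal/mol; between the two lies a gap of 2.1 kcal/mol, the trimethylsilyl member being the lower.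

Going from B3LYP/def2-SVP to B3LYP-D3(BJ)/def2-SVP, the barrier of the trimethylsilyl member moves by -7.9 kcal/mol, that of the 2-thienyl member by -7.1 kcal/mol: the gap (the 2-thienyl member's barrier less the trimethylsilyl member's) goes from +1.3 kcal/mol to +2.1 kcal/mol and so moves by 0.8 kcal/mol.

Taking the counted pairs of the class together, 60 pairs of 53 reactions, 5.8 kcal/mol is the median size of a barrier's move and 0.9 kcal/mol that of a gap's; eight of ten gaps move by 1.9 kcal/mol or less; of the 46 pairs whose gap is called at B3LYP/def2-SVP, the order is kept at B3LYP-D3(BJ)/def2-SVP by 44, turned round by none and too close to call for 2; this pair is among those counted.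

As for a further pair of this class, the gap at B3LYP/def2-SVP stands for the gap at B3LYP-D3(BJ)/def2-SVP, give or take 1.9 kcal/mol in eight cases of ten; a barrier by itself moves by 5.8 kcal/mol in the median, at least twice as far as a gap (0.9 kcal/mol); these numbers are on the change of level alone, not on how true either level is.

Worked on this pair: a move of 0.8 kcal/mol, within the 1.9 kcal/mol that eight of ten keep; the order of the two holds, with the trimethylsilyl member the lower at B3LYP/def2-SVP as at B3LYP-D3(BJ)/def2-SVP.

How often such an estimate holds was counted on some computed cases of the class; for further cases it may hold less often.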